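Let us begin with what the forecaster has in front of it: the structures, the bonds that change, and what was asked. It has no number from any calculation. We draw the step on the board: `c1[nH:5][c:10](=[O:6])ccc1.CC(C)(C)O[C@@](Oc1ccccc1)([N@H+:8]1CCC[C@H]1[C@H]1COC(c2ccccc2)(c2ccccc2)O1)[O-:4]>>c1(ccccc1)C1(OC[C@@H](O1)[C@@H]1CCC[N:8]1[C@@]([OH:4])(OC(C)(C)C)Oc1ccccc1)c1ccccc1.c1c[c:10]([OH:6])[n:5]cc1`. The step is a proton relay through 2-pyridone which converts a zwitterionic tetrahedral adduct into the neutral one.

Let us read the left side. The pyridone carries H5 on N5, and C10 of its ring carries O6 as a carbonyl oxygen. The substrate has a tetrahedral carbon bearing four groups: a tert-butoxy group, a phenoxy group, O4 with a formal negative charge, and N8 with a formal positive charge. N8 sits in a five-membered ring and bears H8. Two bonds form, O4-H5 and H8-O6, and two break, N8-H8 and N5-H5. On the right, O4 carries the former H5 in the neutral adduct, and O6 carries the former H8 on the pyridine ring.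

What would one say from this alone? The forecaster reasoned that the charge separation should be very costly in the gas phase. It argued that the substrate should be strongly driven to neutralise. It expected a clearly downhill step despite a penalty for the pyridone's new tautomer. The forecaster reasoned that a strongly exothermic transfer between close heavy atoms should come easily.

For the transition state the forecaster reasoned that O4 should be the strongest base present and that its contact with the pyridone should be short. N5-H5 should then be clearly stretched. The forecaster reasoned that the negative charge developing on the pyridone should pull on H8. N8-H8 should be only moderately lengthened.

Now we turn to the calculation. The energies and geometries were obtained with a neural network potential named OrbMol v2. The scale is gas-phase electronic energy, from the minimum at the start of the path; in that minimum the molecules lie together as one complex.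

This step has a barrier of 5.2 kcal/mol. The blind forecast of 3.0 kcal/mol for the barrier ended up 2.2 kcal/mol too low. Across the step as a whole the calculation yields a reaction energy of 0.2 kcal/mol, between the minima at either end, the products staying together as one complex. At this level, and between these complexes, the forecast of a clearly downhill step did not hold. Only one starting conformer and arrangement of the partners was followed.

Now the bonds that form. H8-O6 at the saddle point, 1.44 Å, is longer than O4-H5, 1.13 Å. The product has O4-H5 of length 1.00 Å at the product end and H8-O6 measuring 1.01 Å at the path's end.

Next we want to know how far each bond has changed. GFN2-xTB provided the Wiberg bond orders. The forming bonds carry O4-H5 with a bond order of 0.52 at the saddle and H8-O6 with a bond order of 0.23, and the bond between C10 and O6 stands with O6-C10 with a bond order of 1.38. The breaking bonds carry N8-H8 with a bond order of 0.65 and N5-H5 with a bond order of 0.34.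

That leaves the lengths of the two breaking bonds. For the bond at N8 we have N8-H8 of length 1.05 Å at the reactant end of the path and N8-H8 measuring 1.12 Å at the transition state. The forecast of 1.17 Å for N8-H8 proved 0.05 Å too long. On the pyridone side we have N5-H5 at 1.05 Å at the path's reactant end and N5-H5 measuring 1.37 Å in the transition state. The forecast of 1.30 Å for N5-H5 was 0.07 Å too short. The potential imitates ωB97M-V with def2-TZVPD. The energy of the saddle point was lowered by three tenths of a kcal/mol, to match DFT on like steps. The electronic energies contain no zero-point energy, while a hydrogen moves in this step.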